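`CC1(C)C[C@@H:8]2[CH:1]=[N:3][C@H:6]1[N:4]=[N:7]2`

Watch C8-N7 and N4-C6 in this reaction: `CC1(C)C[C@@H:8]2[CH:1]=[N:3][C@H:6]1[N:4]=[N:7]2>>CC1(C)C[CH:8]=[CH:1][N:3]=[CH:6]1.[N:7]#[N:4]`. As drawn, from left to right, this step is a retro-Diels-Alder loss of dinitrogen from the bicyclic adduct of an azine and an alkene. What are you looking at on the left, in `CC1(C)C[C@@H:8]2[CH:1]=[N:3][C@H:6]1[N:4]=[N:7]2`? You have two bridgehead carbons, C8 and C6, joined by three bridges of two atoms each. One bridge is the nitrogen pair N7 and N4, drawn with a double bond between them. The second is C1 and N3, also joined by a double bond, with C1 on C8 and N3 on C6. The third is a methylene group on C8 and a carbon with two methyl groups on C6. Each bridgehead carries one hydrogen. What has to break? C8-N7 and N4-C6 break, and the nitrogen pair leaves as dinitrogen, `[N:7]#[N:4]`, where N7-N4 rises to a triple bond. And what becomes of the remaining atoms? C8-C1 rises to a double bond, C6-N3 rises to a double bond, and N3-C1 drops to a single bond. You are left with the six-membered ring of `CC1(C)C=NC=CC1`. Electronic energies in the gas phase, barriers from the reactant at its lowest located minimum; both levels on geometries from B3LYP-D3(BJ)/def2-SVP. The barrier of this step: 7.3 kcal/mol at B3LYP/def2-SVP; 7.5 kcal/mol at B3LYP-D3(BJ)/def2-SVP; the move, +0.2 kcal/mol. Of its class 376 steps are computed alike: for them that move has a median of +0.3 kcal/mol, and eight of ten lie between +0.1 kcal/mol and +0.6 kcal/mol: this step lies inside that span. A small median move, +0.3 kcal/mol: the allowance is what to mind; for a next step of this class computed alike, add the class's median to its barrier at B3LYP/def2-SVP and allow 0.3 kcal/mol either way for the barrier at B3LYP-D3(BJ)/def2-SVP: the sum lay that near in eight of ten or more of the steps counted. If nothing is added, this step's barrier at B3LYP/def2-SVP is 0.2 kcal/mol off the one at B3LYP-D3(BJ)/def2-SVP; adding the median gives 7.6 kcal/mol and leaves 0.1 kcal/mol: within the allowance. This step is itself among the 376 steps counted.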